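How do I read a step like this one, and what margin do I keep on a further step of its kind?

Start from the drawing: `C=[C:5]([O:1]N)[C@@H:4](C)[C:6]#N>>C=[C:5]=[CH:4]C.N#[C:6][O:1]N`. A carbon-oxygen bond forms, a carbon-carbon bond breaks, a carbon-oxygen bond breaks and a carbon-carbon single bond becomes a double bond: this pattern the step shares with the other members of its class, steps that start from one molecule, all from two public data sets, all recomputed at one level. Of a structure only the changing bonds, and which of them have an atom in common, decide on membership; 10 non-hydrogen atoms is the largest member's size.

Now take the groups on and next to the reacting atoms of the one starting molecule. C5 is a carbon of a double bond whose other end is a methylene group. C5 also holds O1, and O1 in turn holds an amino group, which places the oxygen between a carbon and a nitrogen. C4, the neighbour of C5 on the other side, is a stereocentre bearing one hydrogen, a methyl group and C6. C6 is the carbon of a cyano group. In the reactant O1 and C6 have no bond between them, and the chain that connects them runs through C5 and C4.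

In this step C4-C6 breaks, O1-C6 forms and C5-O1 breaks, while C4-C5 rises to a double bond. At the saddle point the reacting atoms O1, C5, C4 and C6 form a ring of four atoms. One product, `C=[C:5]=[CH:4]C`, is an allene: C5 now stands between two double bonds, and C4 bears one hydrogen and the methyl group. In the other, `N#[C:6][O:1]N`, O1 now bears the cyano carbon C6 and the amino nitrogen.

Both barriers count from the minimum at the reactant end of the path, at B3LYP-D3(BJ)/def2-SVP in the gas phase, with geometries and harmonic frequencies of that level; in this class one molecule passes through the saddle point. Zero-point energy is what a molecule's vibrations keep at absolute zero; a barrier takes in its change from starting point to saddle point. -3.1 kcal/mol: that is the correction of this step, whose barrier is 82.8 kcal/mol in electronic energy and 79.7 kcal/mol with zero-point energy. The class is counted over 325 steps: their median correction is -3.1 kcal/mol, and four in five of them fall between -4.3 kcal/mol and -2.0 kcal/mol; the step told here lies inside that range. Taking 3.1 kcal/mol off the electronic barrier of each of these steps gave the one with zero-point energy to within 1.2 kcal/mol in at least four cases in five: the margin to keep. Applied here the rule yields 79.7 kcal/mol, the calculation 79.7 kcal/mol; that leaves 0.0 kcal/mol, which is inside the margin. This step's electronic barrier is better taken from ωB97M-V/def2-TZVP, which on the same geometries gives 90.8 kcal/mol.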